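Bonds to break and make in this step, by atom label: `CC(C)[C:5]1=[CH:9][C:4](=O)[C@@H:8]1C#N>>CC(C)/[C:5]([CH:9]=[C:4]=O)=[CH:8]/C#N`. As drawn, from left to right, this step is an electrocyclic ring opening of a cyclobutenone to a vinylketene. The left-hand molecule is a four-membered carbon ring with one double bond in the ring and a ketone carbonyl as a ring member. C4 is the carbonyl carbon, with C4-C9 and C4-C8 as its two ring bonds; C9-C5 is the ring double bond, and the remaining ring bond is C5-C8. The right-hand molecule has no ring: it is an open chain ending in a ketene at C4 and in the cyano group past C8. C4-C8 breaks, and that is the one link between atoms that is gone; no pair of atoms is bonded on the right that was unbonded on the left. What is new on the right is bond multiplicity. C4-C9 rises to a double bond, and C5-C8 rises to a double bond. C9-C5 drops to a single bond. The isopropyl group stands on C5, the cyano group on C8, and C9 bears one hydrogen. C8 is the drawn stereocentre on the left, with one hydrogen besides the cyano group. On the right C8 is an alkene carbon, and the C5-C8 double bond is drawn with the isopropyl and cyano groups trans to each other. In this class one molecule becomes another; the two reaction energies told here are taken between the minima at the two ends of the path, as the product side's energy less the reactant side's; a single level serves throughout, B3LYP-D3(BJ)/def2-SVP in the gas phase, for geometries and harmonic frequencies too; each species counts as an ideal gas at 1 atm, 298.15 K. The correction of this step is -1.5 kcal/mol: its reaction energy is -7.3 kcal/mol in electronic energy and -8.8 kcal/mol in free energy. By itself the entropy term is -1.1 kcal/mol: no molecule is gained or lost, so little free motion is traded for vibration or back; the remaining -0.4 kcal/mol of the correction comes from zero-point energy and thermal enthalpy. Across all classes, over 550 computed steps in which one molecule becomes another (none larger than 23 non-hydrogen atoms), +0.7 kcal/mol is the median correction, and from -1.8 kcal/mol to +3.6 kcal/mol lie four in five; for a step whose class is not counted, that gives: electronic reaction energy plus 0.7 kcal/mol, margin 2.9 kcal/mol. The 127 steps counted for this class have their median correction at -1.6 kcal/mol, and four in five of the corrections lie between -2.4 kcal/mol and -0.8 kcal/mol; the step told here stands inside that range. For a further step of the class: take 1.6 kcal/mol off its electronic reaction energy to obtain the one in free energy; margin 0.8 kcal/mol, that range's farthest reach from its median; neither margin says how accurate a reaction energy is at this level: each measures the spread of the correction. On this step, by the count of molecules alone, -7.3 kcal/mol plus 0.7 kcal/mol gives -6.6 kcal/mol, 2.2 kcal/mol from the computed -8.8 kcal/mol: inside the count's margin of 2.9 kcal/mol. The class's rule, worked likewise: -7.3 kcal/mol less 1.6 kcal/mol gives -8.9 kcal/mol, 0.1 kcal/mol from the computed -8.8 kcal/mol, inside the class's margin of 0.8 kcal/mol; here the class's rule comes nearer.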